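`C/[C:5](C[C@H:11](O)[CH:6]=O)=[CH:4]\N>>C[C@:5]1([C@@H:4](N)[CH:6]=O)C[C@@H:11]1O` is the first reaction and `N[c:12]1cc[o:2][cH:10]1>>N[C@@H:12]1C=C[O+:2]=[C-:10]1` is the second reaction. Which of the two has the higher barrier, the formyl shift with ring closure on the open chain or the hydrogen shift on the aminofuran, and does the answer stay the same on going from electronic energy to free energy?

Start with the first reaction. Its starting material, `C/[C:5](C[C@H:11](O)[CH:6]=O)=[CH:4]\N`, is an open chain of carbon atoms with several functional groups on it. At one end is an aldehyde, with the formyl carbon C6. C6 is bonded to C11, a carbon that also bears a hydroxyl group and one hydrogen. An unlabelled methylene links C11 to C5. C5 carries a methyl group and is doubly bonded to C4, and C4 carries a primary amino group and one hydrogen. So the molecule is an alpha-hydroxy aldehyde at one end and an amino-substituted alkene at the other, with one methylene between them.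

C11-C6 breaks, which frees the formyl group from the hydroxyl-bearing carbon. C6-C4 forms, which puts the same formyl group on the carbon next to nitrogen. C11-C5 forms, and the C5-C4 double bond drops to a single bond. Two bonds form and one breaks. The four labelled carbons, C11, C5, C4 and C6, form a ring of four atoms at the saddle point.

The product `C[C@:5]1([C@@H:4](N)[CH:6]=O)C[C@@H:11]1O` holds something new: a three-membered carbon ring. Its corners are C5, C11 and the methylene carbon that already linked them. C5 is now a quaternary carbon with the methyl group, two ring bonds and the side chain that begins at C4. C4 has become a saturated carbon bearing the amino group, the formyl group and its hydrogen. C11 keeps its hydroxyl group. The alkene is gone; the aldehyde, the amine and the alcohol are all still there, on a rearranged skeleton. Every hydrogen stays on the atom where it began: three on the methyl group, two on the methylene, two on nitrogen, one on oxygen, and one each on C4, C11 and C6, eleven bonds to hydrogen in all.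

The second reaction starts from `N[c:12]1cc[o:2][cH:10]1`, a furan with a primary amino group on C12. The five-membered ring holds the oxygen O2 and four carbons. C10 lies between O2 and C12 and bears the hydrogen H10. The two remaining ring carbons carry one hydrogen each and are unlabelled. With the two on nitrogen, the molecule has five bonds to hydrogen.

C10-H10 breaks and C12-H10 forms: the hydrogen hops to the neighbouring carbon, the one that holds the amino group. One bond forms and one breaks. H10, C10 and C12 make up a ring of three at the saddle point, and O2 stands outside it. In the product `N[C@@H:12]1C=C[O+:2]=[C-:10]1` C12 is a saturated carbon with the amino group and the former H10 on it. C10 is left bare of hydrogen and is drawn with a formal negative charge, O2 next to it with a formal positive charge, and a double bond is drawn between these two atoms. The other two ring carbons keep a double bond between them. The five-membered ring stays closed, but the furan arrangement of bonds is gone.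

Read off the drawings, the two reactions are alike in some respects. Each is a rearrangement within one molecule in which a group leaves one carbon and lands on another. Each molecule carries a primary amino group, and in each the carbon that receives the migrating group is the one bonded to nitrogen. They part company in much else. The first reaction begins with an open chain and ends with a ring, while the second reaction begins and ends with a ring of the same size. The first reaction's product is drawn free of formal charges, the second reaction's with two. Reading the two lists of bonds side by side, in the second reaction a hydrogen is among the atoms whose bonds form or break, in the first reaction none is; both start from one molecule and end as one.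

Each barrier is counted from the minimum at the reactant end of the path; all stand at ωB97M-V/def2-TZVP on geometries from B3LYP-D3(BJ)/def2-SVP in the gas phase. Zero-point and thermal terms come from a frequency calculation at B3LYP-D3(BJ)/def2-SVP, at 298.15 K. From electronic energy to free energy, the first reaction's barrier in kcal/mol reads 62.2 (electronic energy), 61.3 (zero-point energy added), 60.1 (enthalpy), 63.7 (free energy, harmonic, 1 atm), 63.0 (free energy, low modes after Grimme, 1 M). The second reaction's barrier in kcal/mol: electronic energy 64.7; with zero-point energy 61.7; enthalpy 61.6; free energy (harmonic, 1 atm) 61.9; free energy (low modes after Grimme, 1 M) 61.9. Moving the standard state from 1 atm to 1 M leaves both free-energy barriers as they are: in each reaction one species goes in and one saddle point comes out. Apart from the standard state, the last step moves the first reaction's barrier by -0.7 and the second's by 0.0 kcal/mol: the low modes' treatment after Grimme.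

For the formyl shift and the hydrogen shift set side by side, adding zero-point energy moves the second reaction's barrier by -3.0 and the first reaction's by -0.9 kcal/mol: the second reaction's step is the lower by 2.1 kcal/mol. Count the bonds to hydrogen off the two starting materials: the first reaction has eleven modes above 2,500 cm-1 in the reactant and eleven at the saddle point; the second has five and four; in both the first count equals the number of bonds to hydrogen atoms. In the furan, C10-H10 breaks and C12-H10 forms; in the calculation, the modes above 2,500 cm-1 move the first reaction's barrier by -0.7 and the second's by -4.8 kcal/mol: the second reaction's part is the lower by 4.1 kcal/mol; all other modes together move the first's by -0.2 and the second's by +1.8 kcal/mol. As in 79 of 100 pairs of this kind, the reaction with a hydrogen among the atoms whose bonds form or break has the lower zero-point step. The modes above 2,500 cm-1 are the stretches of the bonds to hydrogen; in the second reaction the hydrogen whose bond breaks has no such stretch at the saddle point, and that stretch's zero-point energy comes off the barrier. Next, the formyl shift among reactions of its own sort: among the 2,894 reactions from one molecule with no hydrogen among the atoms whose bonds form or break, whose changing bonds close a ring of four, the zero-point step has a median of -1.9 and its first and last tenth at -3.3 and -0.8 kcal/mol: the first reaction's, -0.9 kcal/mol, lies between these two tenths. The furan's carbon-to-carbon hydrogen shift has its own company too: among the 830 reactions from one molecule, where a hydrogen goes from carbon to carbon, the zero-point step has a median of -3.7 and its first and last tenth at -5.2 and -2.7 kcal/mol: the second reaction's, -3.0 kcal/mol, lies between these two tenths. Back to the opening question on the two shifts: the second reaction's barrier is the higher by 2.5 kcal/mol in electronic energy and the lower by 1.1 kcal/mol in free energy (low modes after Grimme, 1 M): the two have changed places.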